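Which number is meant when someone quotes the barrier of this step?

Start with the bonds in `CCC(=O)[C:2]([CH2:6][O:9][CH:1]=[CH2:3])=[CH2:4]>>CCC(=O)[C:2](=[CH2:6])[CH2:4][CH2:3][CH:1]=[O:9]`: the new bond C3-C4 forms and O9-C6 breaks. Read the left side first. O9 stands between C1 and C6, and C1 is doubly bonded to C3, the methylene end of a vinyl group. C6 is joined to C2, which is doubly bonded to C4 and also carries the carbonyl carbon of an ethyl ketone. On the right, C1 and O9 make an aldehyde end, C3 and C4 are linked, and C2 is doubly bonded to C6. So C1-O9 rises to a double bond, C6-C2 rises to a double bond, C3-C1 drops to a single bond and C2-C4 drops to a single bond. At the saddle point the reacting atoms form a ring of six atoms, in the shape of a boat. As drawn, from left to right, this step is a Claisen-type [3,3]-sigmatropic rearrangement of an allyl vinyl or allyl aryl ether, sulfide or amine.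

Now the questions. How high is that saddle point? From which starting point is its height counted? And how does the figure respond when the level of theory changes while the geometries stay?

The answer needs one convention: barriers are counted from the reactant at its lowest located minimum; unless something else is named they are given in electronic energy, in the gas phase, at ωB97M-V/def2-TZVP//B3LYP-D3(BJ)/def2-SVP. For this saddle point the calculation finds a 35.6 kcal/mol barrier in electronic energy above the reactant at its lowest located minimum at ωB97M-V/def2-TZVP//B3LYP-D3(BJ)/def2-SVP in the gas phase.

The minimum at the reactant end of the path is a starting point of its own. The same saddle point, seen from there, has a 32.5 kcal/mol barrier in electronic energy above the minimum at the reactant end of the path at ωB97M-V/def2-TZVP//B3LYP-D3(BJ)/def2-SVP in the gas phase.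

Now the level of theory. Keeping the structures of the saddle point and of the minima on both sides as B3LYP-D3(BJ)/def2-SVP gave them, the barrier in electronic energy above the reactant at its lowest located minimum in the gas phase is 30.8 kcal/mol at B3LYP-D3(BJ)/def2-SVP, 32.3 kcal/mol at B3LYP/6-31G(d), 35.9 kcal/mol at ωB97X-D/def2-TZVP and 35.6 kcal/mol at ωB97M-V/def2-TZVP. Each level can also be set against the level of the geometries. Going from B3LYP-D3(BJ)/def2-SVP to B3LYP/6-31G(d)//B3LYP-D3(BJ)/def2-SVP, in electronic energy in the gas phase, raises the barrier, counted from the reactant at its lowest located minimum, by 1.5 kcal/mol. In the same way, going from B3LYP-D3(BJ)/def2-SVP to ωB97X-D/def2-TZVP//B3LYP-D3(BJ)/def2-SVP, in electronic energy in the gas phase, raises the barrier, counted from the reactant at its lowest located minimum, by 5.1 kcal/mol.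

Where does the step lead? The step has a -18.5 kcal/mol reaction energy in electronic energy between the minima at the two ends of the path at B3LYP-D3(BJ)/def2-SVP in the gas phase. The step also has a -19.6 kcal/mol reaction energy in electronic energy between the minima at the two ends of the path at ωB97M-V/def2-TZVP//B3LYP-D3(BJ)/def2-SVP in the gas phase.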